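In `O=[N+]([O-])c1cccc([C@H:8]([CH:6]=[CH2:3])[S:9][C:5]#[N:4])c1>>O=[N+]([O-])c1cccc(/[CH:8]=[CH:6]\[CH2:3][N:4]=[C:5]=[S:9])c1`, C8 carries a hydrogen and three further groups: a benzene ring with a nitro group in the meta position, a vinyl group made of C6 and the terminal carbon C3, and the sulfur S9 of a thiocyanate group, in which C5 links S9 to the terminal nitrogen N4. On the right, N4 is bonded to C3 and S9 has parted from C8. So N4-C3 forms and S9-C8 breaks. C5-S9 rises to a double bond, C8-C6 rises to a double bond, and C6-C3 drops to a single bond. N4-C5 is drawn triple on the left and double on the right.

The step drawn here, read from left to right, is a [3,3]-sigmatropic rearrangement of an allylic cyanate or thiocyanate to an isocyanate or isothiocyanate.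

At the saddle point the reacting atoms form a ring of six atoms. That saddle point and the minima on both sides were optimised at B3LYP-D3(BJ)/def2-SVP, and every other level in this discussion is a single point on those geometries. How high is the barrier for this one saddle point, and how far does the number differ from level to level? What do the reaction energies come to?

The level is B3LYP-D3(BJ)/def2-SVP in the gas phase and the energies are given in electronic energy, unless something else is named; a barrier is counted from the reactant at its lowest located minimum. Reaching the saddle point from the thiocyanate takes a 15.7 kcal/mol barrier at B3LYP-D3(BJ)/def2-SVP in the gas phase, in electronic energy, above the reactant at its lowest located minimum. For the same saddle point the calculation also offers a 19.6 kcal/mol barrier at PBE0-D3(BJ)/def2-SVP//B3LYP-D3(BJ)/def2-SVP in the gas phase, in electronic energy, above the reactant at its lowest located minimum. Another single point yields a 24.6 kcal/mol barrier at M06-2X/6-311+G(d,p)//B3LYP-D3(BJ)/def2-SVP in the gas phase, in electronic energy, above the reactant at its lowest located minimum. A further one on these structures returns a 24.1 kcal/mol barrier at ωB97X-D/6-311+G(d,p)//B3LYP-D3(BJ)/def2-SVP in the gas phase, in electronic energy, above the reactant at its lowest located minimum. The series of barriers closes with a 26.2 kcal/mol barrier at ωB97M-V/def2-TZVP//B3LYP-D3(BJ)/def2-SVP in the gas phase, in electronic energy, above the reactant at its lowest located minimum.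

Now the product side. The passage from thiocyanate to isothiocyanate comes with a -15.4 kcal/mol reaction energy at B3LYP-D3(BJ)/def2-SVP in the gas phase, in electronic energy, between the reactant and the product, each at its lowest located minimum. The single points on the two minima begin with a -16.3 kcal/mol reaction energy at PBE0-D3(BJ)/def2-SVP//B3LYP-D3(BJ)/def2-SVP in the gas phase, in electronic energy, between the reactant and the product, each at its lowest located minimum. The next entry for this pair is a -8.6 kcal/mol reaction energy at M06-2X/6-311+G(d,p)//B3LYP-D3(BJ)/def2-SVP in the gas phase, in electronic energy, between the reactant and the product, each at its lowest located minimum. Then comes a -10.2 kcal/mol reaction energy at ωB97X-D/6-311+G(d,p)//B3LYP-D3(BJ)/def2-SVP in the gas phase, in electronic energy, between the reactant and the product, each at its lowest located minimum. The series ends with a -5.9 kcal/mol reaction energy at ωB97M-V/def2-TZVP//B3LYP-D3(BJ)/def2-SVP in the gas phase, in electronic energy, between the reactant and the product, each at its lowest located minimum.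

How far does each barrier stand from that of the geometry's own level? For this thiocyanate, going from B3LYP-D3(BJ)/def2-SVP to PBE0-D3(BJ)/def2-SVP//B3LYP-D3(BJ)/def2-SVP, in electronic energy in the gas phase, raises the barrier, counted from the reactant at its lowest located minimum, by 3.9 kcal/mol. Turning to the next name in the series, going from B3LYP-D3(BJ)/def2-SVP to M06-2X/6-311+G(d,p)//B3LYP-D3(BJ)/def2-SVP, in electronic energy in the gas phase, raises the barrier, counted from the reactant at its lowest located minimum, by 8.9 kcal/mol. On the same structures, going from B3LYP-D3(BJ)/def2-SVP to ωB97X-D/6-311+G(d,p)//B3LYP-D3(BJ)/def2-SVP, in electronic energy in the gas phase, raises the barrier, counted from the reactant at its lowest located minimum, by 8.4 kcal/mol. For the remaining single point on this saddle point, going from B3LYP-D3(BJ)/def2-SVP to ωB97M-V/def2-TZVP//B3LYP-D3(BJ)/def2-SVP, in electronic energy in the gas phase, raises the barrier, counted from the reactant at its lowest located minimum, by 10.5 kcal/mol.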